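How high is the barrier when this azide and this alkyne join into a ring, and where on the path does its top lie?

Let us take this patiently and begin at the reactant end of the path, with the reaction as drawn: `COC[N:5]=[N+:4]=[N-:3].COC(=O)[C:7]#[C:9]C(F)(F)F>>COC[n:5]1[n:4][n:3][c:9](C(F)(F)F)[c:7]1C(=O)OC`. As drawn, from left to right, this step is a 1,3-dipolar cycloaddition of an azide to an alkyne.

Read the left side atom by atom. The azide is a chain of three nitrogens: N5 carries the methoxymethyl group, N4 stands in the middle and N3 is the terminal atom. The alkyne has C7 and C9 joined by a triple bond; C7 carries the methyl ester group and C9 the trifluoromethyl group.

Now the right side. Two bonds form, N5-C7 and N3-C9. The labels tell which way round the partners join: the nitrogen with the methoxymethyl group goes to the carbon with the ester group, and the terminal nitrogen goes to the carbon with the trifluoromethyl group. The drawn product holds a five-membered ring. In the ring the atoms run N5, N4, N3, C9, C7, and back to N5. N4-N3 and C7-C9 both stand inside that ring, and no atom leaves: every atom on the left is found again on the right. The three groups end as substituents on three ring atoms in a row: N5, C7 and C9.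

Now to the calculation. Unless something else is named, barriers are counted from the complex of the two partners and given in electronic energy, in the gas phase, at B3LYP-D3(BJ)/def2-SVP. Bond orders are Wiberg bond orders in the IAO basis and charges are IAO charges.

Take a point on the path and look at N5-C7 and N3-C9: once 24% of the stretch of the path in which the bonds change lies behind, the electronic energy at B3LYP-D3(BJ)/def2-SVP in the gas phase has come to 14.7 kcal/mol above the complex of the two partners; N5-C7 measures 2.28 Å (bond order 0.18), N3-C9 measures 2.28 Å (0.19).

Where does the transition state lie? The transition state comes at 34% of the stretch of the path in which the bonds change.

And how high does the path stand there? The calculation finds a barrier of 15.6 kcal/mol at B3LYP-D3(BJ)/def2-SVP in the gas phase, in electronic energy, above the complex of the two partners. Right beside it stands a barrier of 18.0 kcal/mol at ωB97M-V/def2-TZVP//B3LYP-D3(BJ)/def2-SVP in the gas phase, in electronic energy, above the complex of the two partners.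

How early or late is that transition state? Early or late is judged here by the bond orders: on average the two forming bonds have come 22% of their way at the transition state (early under 40%, late over 60%), which makes it early; the place on the way, in per cent of the stretch, is a second measure. The path runs in one stage.

Now look at N5-C7 and N3-C9 once more: once 75% of the stretch of the path in which the bonds change lies behind, the electronic energy at B3LYP-D3(BJ)/def2-SVP in the gas phase has come to 15.5 kcal/mol below the complex of the two partners; N5-C7 measures 1.71 Å (bond order 0.88), N3-C9 measures 1.64 Å (0.95).

At 75% of that stretch the path is not yet at its end: the energy there lies 57.0 kcal/mol above the minimum at the product end of the path. The calculation gives a -72.5 kcal/mol reaction energy at B3LYP-D3(BJ)/def2-SVP in the gas phase, in electronic energy, between the minima at the two ends of the path.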